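The forecaster thought first about one thing on seeing the two structures: which end of each molecule would meet which end of the other. The drawing settles that: `c1ccc([N+:5](=[CH2:1])[O-:2])cc1.c1ccc([C:6]#[CH:8])nc1>>c1ccc([N:5]2[CH2:1][C:6](c3ccccn3)=[CH:8][O:2]2)cc1`. As drawn, from left to right, this step is a 1,3-dipolar cycloaddition of a nitrone to an alkyne. Partner A is `[CH2:1]=[N+:5]([O-:2])c1ccccc1`, which bears C1, O2 and N5, and partner B is `[CH:8]#[C:6]c1ccccn1`, which bears C6 and C8.

Partner A carries a phenyl ring on N5, and N5 is double-bonded to C1 and single-bonded to O2. In partner B, C6 carries the pyridine ring and is triple-bonded to C8, the terminal carbon with its one hydrogen. In the product, C1-C6 and O2-C8 have formed, so the five atoms C1, N5, O2, C8 and C6 make a ring. C1-N5 drops to a single bond, and C6-C8 is drawn as a double bond.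

The forecaster expected O2-C8 to be the shorter of the two new bonds at the transition state, and it expected C1-C6 to trail. It reasoned that C8 should be easy to reach at the open end of the alkyne. It also reasoned that the pyridine ring on C6 would hold back bond formation at that carbon, since the ring should spread out charge arriving there.

For the barrier, the forecaster reasoned that the straight alkyne would have to bend on the way up, and it thought the pyridine ring should help by lowering the alkyne's empty orbital. The forecaster concluded with a single figure for the barrier from these two effects. The forecaster reasoned that the step should release energy and that the new bonds would still be long at the top, so it expected an early transition state.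

Now the calculation. For the energies, the level is ωB97M-V/def2-TZVP//B3LYP-D3(BJ)/def2-SVP in the gas phase, the energies are given in electronic energy and a barrier is counted from the complex of the two partners, unless something else is named. Level after level on the same structures (the saddle point and the minima on both sides, from B3LYP-D3(BJ)/def2-SVP), the barrier in electronic energy above the complex of the two partners in the gas phase reads 11.3 kcal/mol at B3LYP-D3(BJ)/def2-SVP, 15.5 kcal/mol at M06-2X/6-311+G(d,p), 9.2 kcal/mol at PBE0-D3(BJ)/def2-SVP, 16.4 kcal/mol at ωB97X-D/def2-TZVP and 14.8 kcal/mol at ωB97M-V/def2-TZVP. The blind forecast of 15.0 kcal/mol for the barrier in electronic energy above the complex of the two partners at ωB97M-V/def2-TZVP//B3LYP-D3(BJ)/def2-SVP in the gas phase was 0.2 kcal/mol too high, which counts as a hit. The path has a single stage. The finished step comes out with a reaction energy of -49.9 kcal/mol at ωB97M-V/def2-TZVP//B3LYP-D3(BJ)/def2-SVP in the gas phase, in electronic energy, between the minima at the two ends of the path.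

What does the climb spend on reshaping each molecule? The electronic distortion energy of partner A at B3LYP-D3(BJ)/def2-SVP in the gas phase, 8.3 kcal/mol, and that of partner B, 9.2 kcal/mol, are about the same. Against that stands an electronic interaction energy of -15.4 kcal/mol between the two distorted partners at the transition state at B3LYP-D3(BJ)/def2-SVP in the gas phase. Among the frontier orbitals, the gap from the HOMO of partner A to the LUMO of partner B at B3LYP-D3(BJ)/def2-SVP, 4.7 eV, is smaller than the gap from the HOMO of partner B to the LUMO of partner A at B3LYP-D3(BJ)/def2-SVP, 5.3 eV.

Next comes the geometry at the top of the climb. The optimised structure has C1-C6 at 2.22 Å at the transition state. The forecast of 2.30 Å for C1-C6 was 0.08 Å too long, which counts as a hit. On the oxygen side, the same structure has O2-C8 at 2.17 Å. The forecast of 2.12 Å for O2-C8 was 0.05 Å too short, which counts as a hit. The finished ring has C1-C6 at 1.51 Å at the product end of the path and O2-C8 at 1.35 Å.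

For the electrons, the charges are IAO charges and the bond orders are of Wiberg's kind, in the IAO basis, at B3LYP-D3(BJ)/def2-SVP. Partner A has given up 0.05 e of charge at the transition state, and partner B has taken up 0.05 e of charge at the transition state. On the nitrone carbon the pair of values is C1 with a charge of -0.25 e at the reactant end of the path and C1 with a charge of -0.17 e at the transition state. The oxygen end has O2 with a charge of -0.52 e at the reactant end of the path and O2 with a charge of -0.44 e at the transition state.

How far along are the bonds at the top? The old framework shows a C1-N5 bond order of 1.39, a C6-C8 bond order of 2.46 and an N5-O2 bond order of 1.23. The new bonds show a C1-C6 bond order of 0.31 and an O2-C8 bond order of 0.28. C1-C6 stands at 30% of its change in bond order, and O2-C8 stands at 26% of its change in bond order. At the transition state, C1-C6 and O2-C8 are about equally far along, with a synchronicity of 0.91 at the transition state. On average the two forming bonds stand at 28% of their change in bond order at the transition state. The blind forecast that the transition state would be early holds: the saddle point is early.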